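In `c1(-c2c(c3c(s2)cccc3)[CH:1]=[O:11])ccccc1Cl.[OH:9][C:3](=O)[C@@H]1CCC[N:7]1[C:5]1CCOC[CH:4]=1>>c1(c(Cl)cccc1)-c1sc2c(c1[C@H:1]([OH:11])[C@@H:4]1/[C:5](CCOC1)=[N+:7]1\[C@@H](CCC1)[C:3](=O)[O-:9])cccc2` two bonds have to be made and one broken: C1-C4 and O11-H9 form, and H9-O9 breaks. The change drawn is an addition of a proline enamine to an aldehyde. C1 is the aldehyde carbon of the substrate, with O11 double-bonded to it. The pyranone proline enamine has a six-membered ring with one oxygen and a five-membered ring with one nitrogen. In this molecule C5-C4 is a double bond, N7 is bonded to C5, and O9 of the acid group bears H9. In the product, C5-C4 turns into a single bond, N7-C5 turns into a double bond and O11-C1 turns into a single bond. The drawn product bears a plus charge on N7 and a minus charge on O9, and the former H9 sits on O11.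

How high is the saddle point for making C1-C4? Does that height stay the same when the kind of energy changes? And does it stay the same when the count begins somewhere else?

All the figures below share one footing: numbers mean gas-phase electronic energy, counted from the isolated molecules, if nothing else is said. The neural network potential OrbMol v2 provided the energies and coordinates. The calculation shows a barrier that comes to 5.2 kcal/mol above the isolated molecules, in electronic energy. One starting conformer stands behind the barrier.

Next question: what becomes of that figure in free energy, with low modes treated after Grimme? That treatment places each vibration between a spring-like oscillator and a free rotor, the softer the vibration the closer to the rotor. In free energy (298 K, 1 atm, low modes treated after Grimme), the barrier from the isolated molecules stands 15.3 kcal/mol above its value in electronic energy. With that treatment the step carries a barrier that comes to 20.5 kcal/mol above the separate molecules, in free energy.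

Now the zero of the count. Two partners offer two of them: the molecules apart, or the two lying together as one unit. The second of these gives a barrier that comes to 19.5 kcal/mol above the partners' complex, in electronic energy. From the complex of the two partners the electronic barrier is 14.3 kcal/mol higher than from the separated molecules. In free energy this step shows a barrier that comes to 19.5 kcal/mol above the partners' complex, in free energy.

Now the product side. The step has a reaction energy that comes to 3.8 kcal/mol from start to end of the path (from the complex, not from the separated molecules), in electronic energy. The potential approximates ωB97M-V/def2-TZVPD. The energy of the saddle point was lowered by three tenths of a kcal/mol, to agree with DFT on like steps.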